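Bonds to make and break, by label, in `C=[C:1]([O:8]N)[N:6](C)[C:9](N)=O>>C=[C:1]=[N:6]C.N[O:8][C:9](N)=O`: C9-O8 to make, N6-C9 and C1-O8 to break. The steps of one class all share one pattern of changing bonds between the same elements; in this step a carbon-oxygen bond forms, a carbon-nitrogen bond breaks, a carbon-oxygen bond breaks and a carbon-nitrogen single bond becomes a double bond; the members are steps that start from one molecule, taken from two public data sets and computed anew. The class takes in which changing bonds share an atom and leaves out all else in a structure; in size the members go up to 10 non-hydrogen atoms.

Notes to self on the starting molecule, `C=[C:1]([O:8]N)[N:6](C)[C:9](N)=O`. C1 is the inner carbon of a carbon-carbon double bond whose other end is a methylene end, and it carries two heteroatoms, O8 and N6. O8 bears an amino group through an oxygen-nitrogen single bond. N6 has three single bonds, to C1, to C9 and to a methyl group. C9 is a carbonyl carbon with its own amino group, and with N6 that makes the reactant a urea with a substituted nitrogen. In the same step, O8 swaps C1 for C9 as its carbon partner, N6 gives up C9, and N6-C1 rises to a double bond. At the saddle point C1, O8, C9 and N6 are the reacting atoms, in a ring of four atoms. Two molecules come out. What is new in `C=[C:1]=[N:6]C` is the pair of adjacent double bonds at C1, one to the methylene carbon and one to N6, which now bears C1 and the methyl group. What is new in `N[O:8][C:9](N)=O` is C9-O8: O8 now bears C9 and the amino group, and C9 bears O8, the carbonyl oxygen and the amino group.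

The two barriers told here count from the minimum at the reactant end of the path; in this class one molecule passes through the saddle point; all at B3LYP-D3(BJ)/def2-SVP in the gas phase, the geometries and harmonic frequencies too. The energy that vibrations keep at absolute zero, the zero-point energy, differs between starting point and saddle point: that difference is added to the electronic barrier. -2.6 kcal/mol: that is the correction of this step, whose barrier is 67.2 kcal/mol in electronic energy and 64.6 kcal/mol with zero-point energy. Over 134 counted steps of the class: a median correction of -3.2 kcal/mol, -4.0 kcal/mol to -2.3 kcal/mol for four in five; this step's correction lies inside that range. A margin of 0.9 kcal/mol around the electronic barrier less 3.2 kcal/mol took in at least four in five of these steps: keep it for a further step. Checked on this step itself: 64.0 kcal/mol from the rule, 64.6 kcal/mol from the calculation, a distance of 0.6 kcal/mol, inside the margin.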